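In `CC(=O)[N-:8]/[N+:4](C)=[N:3]/C` three nitrogens form a chain: N8 at one end bears the acetyl group and the formal negative charge, N4 in the middle bears a methyl group and the formal positive charge, and N3 at the other end bears a second methyl group and is double-bonded to N4. In `CCO[C:7]#[CH:1]` the triple bond joins C7, which bears the ethoxy group, to C1, which bears a hydrogen. The two ends of the nitrogen chain can meet the two alkyne carbons in two ways, and each way closes a five-membered ring of three nitrogens and two carbons.

Path 2 is drawn as `CC(=O)[N-:8]/[N+:4](C)=[N:3]/C.CCO[C:7]#[CH:1]>>CCO[C:7]1=[CH:1][N:8](C(C)=O)[N:4](C)[N:3]1C`. Here N3-C7 and N8-C1 form. The methyl-bearing N3 is then bonded to the ethoxy-bearing C7, and the acetyl-bearing N8 is bonded to C1, which keeps its hydrogen. Path 1 is drawn as `CC(=O)[N-:8]/[N+:4](C)=[N:3]/C.CCO[C:7]#[CH:1]>>CCO[C:7]1=[CH:1][N:3](C)[N:4](C)[N:8]1C(C)=O`. Here N3-C1 and N8-C7 form, and the pairing is reversed. In this ring the acetyl and ethoxy groups stand on neighbouring atoms. On both paths N3-N4 drops to a single bond, and the triple bond C1-C7 drops to a double bond.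

Which pairing should come with the lower barrier? The forecaster reasoned that the ethoxy oxygen would push electron density onto C1 and that C1 would be the nucleophilic carbon. It reasoned that the empty orbital of the nitrogen chain would be concentrated at N3, where the positive character would sit. The forecaster expected that C1 would make its bond to N3 and that N8 would join C7, a charge-matched pairing. Path 2 would place C1 on the anionic N8 and C7 on the electron-poor N3, and the forecaster judged that this double mismatch would give a higher transition state. The forecaster expected that path 1 would have the lower barrier. The level is ωB97M-V/def2-TZVP//B3LYP-D3(BJ)/def2-SVP in the gas phase, the energies are given in electronic energy and a barrier is counted from the separated molecules, unless something else is named. The blind forecast that path 1 would have the lower barrier does not hold: the barrier in electronic energy above the separated molecules at ωB97M-V/def2-TZVP//B3LYP-D3(BJ)/def2-SVP in the gas phase on path 1, 13.1 kcal/mol, and that on path 2, 13.5 kcal/mol, are about the same.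

The next question is how each transition state is built. On path 2 the reacting atoms form a ring of five atoms at the transition state. By bond order is meant the Wiberg bond order in the IAO basis, at B3LYP-D3(BJ)/def2-SVP. N3-C7 has covered 30% of the way to its product bond order at the transition state of path 2, and N8-C1 has covered 26% of the way to its product bond order. At the transition state of path 2, N3-C7 and N8-C1 are about equally far along. The account now turns to path 1. N3-C1 has covered 29% of the way to its product bond order at the transition state of path 1, and N8-C7 has covered 29% of the way to its product bond order. N3-C1 and N8-C7 are about equally far along at the transition state of path 1.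

With both transition states in view, the two barriers come back into the question. The barrier in electronic energy above the separated molecules at ωB97M-V/def2-TZVP//B3LYP-D3(BJ)/def2-SVP in the gas phase of path 2 and that of path 1 lie 0.4 kcal/mol apart, which counts as about the same. Path 1 and path 2 lie too close to name a winner.

What distinguishes the two transition states? How much of the bond change has happened at each saddle point? The mean share of their change in bond order that the two forming bonds have made at the transition state of path 1, 29%, and that at the transition state of path 2, 28%, are about the same. Where do these saddle points sit on their paths? The transition state is early in both paths. A second measure of the two forming bonds is the synchronicity. The synchronicity at the transition state of path 1, 0.99, is larger than that at the transition state of path 2, 0.93.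

The two rings differ in the neighbour of N8, which is C1 on path 2 and C7 on path 1. For the reactions as a whole, the reaction energy in electronic energy between the separate, relaxed molecules of the two sides at ωB97M-V/def2-TZVP//B3LYP-D3(BJ)/def2-SVP in the gas phase on path 1, -70.4 kcal/mol, is higher than that on path 2, -74.0 kcal/mol. Finally, the barrier in electronic energy above the separated molecules at B3LYP-D3(BJ)/def2-SVP in the gas phase on path 1, 6.6 kcal/mol, and that on path 2, 6.8 kcal/mol, are about the same.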